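The bromo member is `Br[c:1]1[n:10][n:2][cH:4][n:5][n:3]1.CO[C:7]#[CH:6]>>CO[C:7]1=[CH:6][C@:1]2(Br)[N:10]=[N:2][C@H:4]1[N:5]=[N:3]2`, and the ethyl member is `CC[c:1]1[n:10][n:2][cH:4][n:5][n:3]1.CO[C:7]#[CH:6]>>CC[C@:1]12[N:10]=[N:2][C@H:4]([N:5]=[N:3]1)[C:7](OC)=[CH:6]2`. The pair shown is made of two reactions of a single class: each time, from left to right as drawn, a Diels-Alder reaction of an azine with an alkyne.

The single change between the two structures sits on C1: a bromine atom in the bromo member, an ethyl group in the ethyl member. On the left-hand side of each reaction stand two molecules. One is a six-membered ring of four nitrogen atoms and two carbon atoms, in the order C1, N10, N2, C4, N5, N3, with hydrogen on C4. The other is an alkyne with a methoxy group on C7 and hydrogen on C6. The right-hand side of each reaction is one molecule, a bicycle in which C1 and C4 are linked by three two-atom bridges: N10-N2, N3-N5 and C6-C7. It has two bonds that the left-hand side lacks, C1-C6 and C4-C7, and no bond breaks. C6-C7 is a triple bond on the left and a double bond on the right. In the ring, C1-N10, C1-N3, N2-C4 and N5-C4 each drop to a single bond, while N10-N2 and N3-N5 each rise to a double bond. The changed group stands on C1 on both sides, on an atom whose bonds change: on the left a ring carbon between N3 and N10, on the right a bridgehead that also carries the new bond C1-C6.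

The reaction energies compared are electronic ones, for the gas phase; a difference of 1.0 kcal/mol or less is too close to call; above that, the lower reaction energy is the more negative or less positive one; structures are not part of the comparison: reactants and products are those optimised at B3LYP-D3(BJ)/def2-SVP for both levels; one definition serves both members: right-hand side less left-hand side, taken between the separate, relaxed molecules of the two sides. At B3LYP-D3(BJ)/def2-SVP the reaction energy of the bromo member is -48.3 kcal/mol and that of the ethyl member -48.3 kcal/mol: to the tenth the two values agree, too close to call. At B3LYP-D3(BJ)/def2-TZVP, -43.9 kcal/mol is computed as the reaction energy of the bromo member, -42.8 kcal/mol as that of the ethyl member; the difference comes to 1.1 kcal/mol, and the lower value belongs to the bromo member. The difference, the ethyl member's reaction energy less the bromo member's, is itself a reaction energy: that of a formal exchange, the ethyl member's reaction run forwards and the bromo member's run backwards. On going from B3LYP-D3(BJ)/def2-SVP to B3LYP-D3(BJ)/def2-TZVP the reaction energy of the bromo member shifts by +4.4 kcal/mol, the one of the ethyl member by +5.5 kcal/mol; that takes the difference from 0.0 kcal/mol to +1.1 kcal/mol: a change of 1.1 kcal/mol. In this class, where 100 pairs of 84 reactions are counted, the median sizes are 4.9 kcal/mol for the shift of a reaction energy and 0.6 kcal/mol for the change of a difference; in eight pairs out of ten the change stays at 1.0 kcal/mol or less; ranking is possible at B3LYP-D3(BJ)/def2-SVP for 82 pairs: at B3LYP-D3(BJ)/def2-TZVP the ranking comes out the same in 77, opposite in none, too close to call in 5; this pair is one of the pairs counted for the class. For one more pair from the class, carry the difference at B3LYP-D3(BJ)/def2-SVP over unchanged; eight times out of ten the difference at B3LYP-D3(BJ)/def2-TZVP lies within 1.0 kcal/mol of that; in 77 of the 82 ranked pairs the lower member stays the same; a difference changes by 0.6 kcal/mol in the median, a reaction energy on its own shifts by 4.9 kcal/mol: at least twice as much; the accuracy of either level is not what these counts test. Held against that rule, this pair's difference changes by 1.1 kcal/mol, outside the rule's 1.0 kcal/mol; the call is too close at B3LYP-D3(BJ)/def2-SVP; at B3LYP-D3(BJ)/def2-TZVP the lower reaction energy belongs to the bromo member.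

How often such an estimate holds was counted on some computed cases of the class; for further cases it may hold less often.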